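Start with the groups on the reacting atoms, and read them off the reaction as drawn: `COC(=O)[C:6]1=[C:7](C(=O)C(F)(F)F)[C@@H:3]2O[C@H:8]1[CH:9]=[CH:2]2>>COC(=O)[C:6]#[C:7]C(=O)C(F)(F)F.o1[cH:3][cH:2][cH:9][cH:8]1`. As drawn, from left to right, this step is a retro-Diels-Alder loss of an alkyne from a 7-oxanorbornadiene to a furan.

What sits on the two alkene carbons that lose their ring bonds? C6 carries a methyl ester group and C7 carries a trifluoroacetyl group, and a double bond joins C6 to C7. And at the far end of those ring bonds? C3 and C8 are the bridgehead carbons, and each bears one hydrogen and the bridging oxygen atom. C3 is bonded to C2, C8 is bonded to C9, and C2 and C9 share the other carbon-carbon double bond of the reactant. You can see the whole reactant as one molecule: a six-membered carbon ring spanned by a single oxygen atom.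

And on the product side? You have two molecules. One is an open-chain alkyne, a ketone and an ester at once, with C6 and C7 as its triple-bonded carbons. The other is furan, a five-membered ring of four carbons and one oxygen. Its carbons are C3, C2, C9 and C8.

Which bonds are gone? C3-C7 and C8-C6 break, and that parts the reactant into the two molecules. Which bonds are new? No pair of atoms that stands apart in the reactant is bonded on the product side: the new bonds are extra bonds between neighbours. C6-C7 rises to a triple bond. C3-C2 and C9-C8 each rise to a double bond when you draw the furan with alternating bonds, and C2-C9 drops to a single bond.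

Only the level of the energy changes: the geometries are those of B3LYP-D3(BJ)/def2-SVP; by reaction energy is meant the difference between the separate, relaxed molecules of the two sides; all energies are electronic energies in the gas phase. The reaction energy of this step is 21.7 kcal/mol at B3LYP-D3(BJ)/def2-SVP, 16.0 kcal/mol at B3LYP-D3(BJ)/def2-TZVP, a shift of -5.7 kcal/mol. For this class (242 counted steps), shifts run from -6.1 kcal/mol to -3.8 kcal/mol in eight cases of ten, with a median of -4.5 kcal/mol; this step, one of those counted, lies inside that span. Given a further step of the class, take 4.5 kcal/mol off its reaction energy at B3LYP-D3(BJ)/def2-SVP to estimate the one at B3LYP-D3(BJ)/def2-TZVP; the margin is 1.6 kcal/mol, that span's farthest reach from its median; what the margin covers is the shift's spread among the counted steps, not the error of either level. For this step the rule yields 21.7 kcal/mol less 4.5 kcal/mol, that is 17.2 kcal/mol; the calculation at B3LYP-D3(BJ)/def2-TZVP has 16.0 kcal/mol; 1.2 kcal/mol apart, inside the margin. B3LYP-D3(BJ)/def2-TZVP puts this step's reaction energy too low: on the same geometries ωB97M-V/def2-TZVP gives +23.9 kcal/mol.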